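`CC(N)(N)/C=[C:7](/[C:3](O)=[O:9])[CH3:6]`

Bonds to make and break. O9-H6 forms. C3-C7 breaks. C6-H6 breaks. That is the whole list of bonds made and cut.

I look at the starting acid, `CC(N)(N)/C=[C:7](/[C:3](O)=[O:9])[CH3:6]`. C7 is an alkene carbon. It carries the acid carbon C3 and the methyl carbon C6. O9 is the carbonyl oxygen on C3. H6 sits on C6.

I follow the hydrogen. H6 leaves C6 and lands on O9. C3 lets go of C7. What remains of the acid group is `[H]/[O+]=[C-:3]\[OH:9]`, a fragment with two hydroxyl groups on C3. The carbon chain becomes `CC(N)(N)C=[C:7]=[CH2:6]`. There C6-C7 rises to a double bond, and C7 now holds two double bonds. In the fragment from the acid group, as drawn, C3-O9 drops to a single bond and the bond from C3 to the other oxygen rises to a double bond.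

At the saddle point the reacting atoms form a ring of five atoms. I count them: H6, C6, C7, C3, O9. Good.

The saddle point and the minima on both sides were optimised at B3LYP-D3(BJ)/def2-SVP. The other two levels are single points on those geometries.

Now the questions. How high is the barrier? How much does it move when the level changes? What does the reaction energy come to?

I fix the convention: energies are given in electronic energy at B3LYP-D3(BJ)/def2-SVP in the gas phase, unless something else is named, and a barrier is counted from the minimum at the reactant end of the path.

Shifts come ahead of the barriers. Taking the next level in turn, in electronic energy in the gas phase, the change from B3LYP-D3(BJ)/def2-SVP to M06-2X/def2-TZVP//B3LYP-D3(BJ)/def2-SVP moves the barrier, counted from the minimum at the reactant end of the path, by 0.6 kcal/mol, which counts as about the same. For the third level, in electronic energy in the gas phase, the change from B3LYP-D3(BJ)/def2-SVP to ωB97M-V/def2-TZVP//B3LYP-D3(BJ)/def2-SVP moves the barrier, counted from the minimum at the reactant end of the path, by 0.6 kcal/mol, which counts as about the same.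

Then the barriers themselves, in that order of levels. In full, with the saddle point and the minima on both sides kept as optimised at B3LYP-D3(BJ)/def2-SVP, the barrier in electronic energy above the minimum at the reactant end of the path in the gas phase comes to 92.8 kcal/mol at B3LYP-D3(BJ)/def2-SVP, 92.2 kcal/mol at M06-2X/def2-TZVP and 92.2 kcal/mol at ωB97M-V/def2-TZVP.

The reaction energies remain. At the geometry's own level the calculation finds a reaction energy in electronic energy between the minima at the two ends of the path at B3LYP-D3(BJ)/def2-SVP in the gas phase that comes to 81.0 kcal/mol. The second level yields a reaction energy in electronic energy between the minima at the two ends of the path at M06-2X/def2-TZVP//B3LYP-D3(BJ)/def2-SVP in the gas phase that comes to 75.8 kcal/mol. I close the step with a reaction energy in electronic energy between the minima at the two ends of the path at ωB97M-V/def2-TZVP//B3LYP-D3(BJ)/def2-SVP in the gas phase that comes to 75.5 kcal/mol.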